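Trust nothing that is not drawn. In `O=c1o[cH:7][cH:8][cH:2][cH:5]1`, C7 is bonded to the ring oxygen and C5 to the ring carbonyl carbon, while C8 and C2 link C7 to C5 on the other side of the ring. In `C[C:6]#[C:1]C=O`, C6 carries the methyl group and C1 carries the aldehyde group. The step as drawn: `O=c1o[cH:7][cH:8][cH:2][cH:5]1.C[C:6]#[C:1]C=O>>C[C:6]1=[C:1](C=O)[C@H:5]2C(=O)O[C@@H:7]1[CH:8]=[CH:2]2`. As drawn, from left to right, this step is a Diels-Alder reaction of a 2-pyrone with an alkyne. Two new bonds are drawn, C5-C1 and C7-C6.

What could be expected from these groups alone? The forecaster reasoned, mistakenly, that the ring oxygen would feed density mainly into C7; that density goes mainly to C8 and C5, making C5 the nucleophilic end of the diene. It reasoned that the ring carbonyl group would drain density from C5, probably also a mistake, as that group draws π density mainly from C2 and C7. On the other partner, the aldehyde group should make the remote carbon C6 the electrophilic site. The forecaster judged the methyl group on C6 a minor matter next to that polarization. On that mistaken view of the pyrone, C7 should reach toward C6, and C7-C6 should change before C5-C1. The forecaster expected one transition state with both bonds partly formed and no intermediate, a path in one stage. That transition state should be central. The forecaster argued that the pyrone ring would have to give up some of its stabilisation and that an alkyne would be a poorer partner than a comparable alkene. The aldehyde group and the ring oxygen should lower the barrier again.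

Now the calculation. The level is B3LYP-D3(BJ)/def2-SVP in the gas phase and the energies are given in electronic energy, unless something else is named; a barrier is counted from the complex of the two partners. Bond orders are Wiberg bond orders in the IAO basis and charges are IAO charges.

How far apart do C5 and C1 stand, and C7 and C6? 4% into the stretch of the path in which the bonds change, the electronic energy at B3LYP-D3(BJ)/def2-SVP in the gas phase stands at 14.0 kcal/mol above the complex of the two partners; C5-C1 is 2.68 Å long (bond order 0.05), C7-C6 is 2.55 Å long (0.07).

How many stages does the path take? The blind forecast that the path would run in one stage holds: the path runs in one stage.

Where does the transition state lie? The transition state comes at 38% of the stretch of the path in which the bonds change. The blind forecast that the transition state would be central does not hold: judged by how far the bond changes have come at the transition state, 34% on average (under 40% early, over 60% late), the transition state is early; the per cent of the stretch says where it lies on the way, which is another measure.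

How high is that transition state? The climb comes out as a barrier of 27.2 kcal/mol in electronic energy above the complex of the two partners at ωB97M-V/def2-TZVP//B3LYP-D3(BJ)/def2-SVP in the gas phase, beside a barrier of 24.8 kcal/mol in electronic energy above the complex of the two partners at B3LYP-D3(BJ)/def2-SVP in the gas phase. The blind forecast of 22.0 kcal/mol for the barrier in electronic energy above the complex of the two partners at B3LYP-D3(BJ)/def2-SVP in the gas phase came out 2.8 kcal/mol too low.

Do C7-C6 and C5-C1 change together or one after the other? C7-C6 reaches half of its change at 43% of the stretch of the path in which the bonds change. C5-C1 reaches half of its change at 57% of that stretch. The blind forecast that C7-C6 would change before C5-C1 along the path has the numbers leaning its way: they put C7-C6 ahead, though not by enough on every measure for a firm call.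

What have C5-C1 and C7-C6 reached on the far side of the transition state? 52% into the stretch of the path in which the bonds change, the electronic energy at B3LYP-D3(BJ)/def2-SVP in the gas phase stands at 21.1 kcal/mol above the complex of the two partners; C5-C1 is 2.25 Å long (bond order 0.42), C7-C6 is 1.89 Å long (0.63). The point at 52% of that stretch is not the path's end: its energy stands 53.9 kcal/mol above the minimum at the product end of the path. The calculation gives a reaction energy in electronic energy between the minima at the two ends of the path at B3LYP-D3(BJ)/def2-SVP in the gas phase that comes to -32.8 kcal/mol.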